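Start with what goes into the reaction, at the reactant end of the path: `[CH2:9]=[CH:4][C:6](=[N+:7]=[N-:8])c1ccccc1`. C6 is the carbon to look at. It carries the phenyl ring, the diazo group, with N7 bonded to it and N8 at the outer end, and the vinyl group, with C4 bonded to it and C9 at the outer end. So the molecule has two chain ends, C9 and N8, and at this end of the path no bond joins them. Written with labels, the step is `c1ccc([C:6]([CH:4]=[CH2:9])=[N+:7]=[N-:8])cc1>>c1ccc([C:6]2=[CH:4][CH2:9][N:8]=[N:7]2)cc1`. The step drawn here, read from left to right, is a 1,5-electrocyclisation of a vinyldiazo compound to a 3H-pyrazole.

Now compare the two sides atom by atom. The product, `[CH:4]1=[C:6](c2ccccc2)[N:7]=[N:8][CH2:9]1`, contains a five-membered ring. C9-N8 is the new bond that closes it. C4-C6 rises to a double bond and C9-C4 drops to a single bond, so the double bond of the vinyl group ends up one position along the chain; C6-N7 also drops to a single bond. N7-N8 is drawn as a double bond on both sides. The phenyl ring stays on C6 throughout.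

Anyone planning this reaction wants to know how high the climb is, where its top lies, and how the bond changes are spread along the path. Some conventions come first. The level is B3LYP-D3(BJ)/def2-SVP in the gas phase and the energies are given in electronic energy, unless something else is named; a barrier is counted from the minimum at the reactant end of the path. For the bonds, the charges are IAO charges and the bond orders are of Wiberg's kind, in the IAO basis.

The bond to watch is C9-N8, the one that closes the ring. 24% into the stretch of the path in which the bonds change, the electronic energy at B3LYP-D3(BJ)/def2-SVP in the gas phase stands at 20.8 kcal/mol above the minimum at the reactant end of the path; C9-N8 is 2.37 Å long (bond order 0.25). Where does the transition state lie? The transition state comes at 41% of the stretch of the path in which the bonds change, and judged by how far the bond changes have come, the transition state is early. How high does it stand? The calculation finds a barrier in electronic energy above the minimum at the reactant end of the path at B3LYP-D3(BJ)/def2-SVP in the gas phase that comes to 23.7 kcal/mol. The same geometries, scored again, give a barrier in electronic energy above the minimum at the reactant end of the path at ωB97M-V/def2-TZVP//B3LYP-D3(BJ)/def2-SVP in the gas phase that comes to 24.6 kcal/mol.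

In how many stages do the bonds change? Along the path the bonds change in one stage. And where on that stretch does C9-N8 reach the middle of its change? C9-N8 reaches half of its change at 49% of the stretch of the path in which the bonds change.

Now look at C9-N8 once more. 50% into the stretch of the path in which the bonds change, the electronic energy at B3LYP-D3(BJ)/def2-SVP in the gas phase stands at 22.6 kcal/mol above the minimum at the reactant end of the path; C9-N8 is 2.11 Å long (bond order 0.57). The point at 50% of that stretch is not the path's end: its energy stands 31.3 kcal/mol above the minimum at the product end of the path. The step as a whole comes to a -8.7 kcal/mol reaction energy in electronic energy between the minima at the two ends of the path at B3LYP-D3(BJ)/def2-SVP in the gas phase.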